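`C=C/[CH:6]=[CH:9]\[CH:2]=[CH:7]/[CH2:5]c1ccccn1>>C=C[CH2:6]/[CH:9]=[CH:2]\[CH:7]=[CH:5]\c1ccccn1`

`C=C/[CH:6]=[CH:9]\[CH:2]=[CH:7]/[CH2:5]C(F)(F)F>>C=C[CH2:6]/[CH:9]=[CH:2]\[CH:7]=[CH:5]\C(F)(F)F`

Each of the two reactions drawn here, read from left to right, is a [1,5]-sigmatropic hydrogen shift.

The 2-pyridyl member and the trifluoromethyl member share the same open chain of seven carbon atoms and the same change in it. The chain holds three conjugated double bonds: a terminal vinyl unit attached at C6, then C6-C9, then C2-C7. It ends in the methylene carbon C5, bonded to C7. In both reactions H5 passes from C5 to C6, along the five carbons C5, C7, C2, C9 and C6: the H5-C5 bond breaks and the H5-C6 bond forms in the same step. As drawn, C7-C2 drops to a single bond, C9-C6 drops to a single bond, C5-C7 rises to a double bond and C2-C9 rises to a double bond. The one group that is changed sits directly on C5, the carbon that gives up H5. The 2-pyridyl member carries there a pyridine ring, joined through the ring carbon next to the nitrogen; the trifluoromethyl member carries a carbon with three fluorine atoms. In each product the vinyl unit remains on C6, now a methylene carbon bearing the former H5, and C2-C9 and C5-C7 are the double bonds of a conjugated diene that ends at C5 with the changed group.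

Which barrier is the lower is said only for gaps over 1.0 kcal/mol; either member's barrier starts from the reactant at its lowest located minimum; one set of geometries, from B3LYP-D3(BJ)/def2-SVP, serves both kinds of energy, and the harmonic frequencies come from there too; the level B3LYP-D3(BJ)/def2-SVP and the gas phase apply to every barrier here; a zero-point-corrected energy holds the electronic energy and the zero-point energy of the harmonic vibrations. In electronic energy the calculation gives 36.6 kcal/mol for the 2-pyridyl member and 40.3 kcal/mol for the trifluoromethyl member: the two lie 3.7 kcal/mol apart, and the 2-pyridyl member has the lower barrier. In the zero-point-corrected energy, the 2-pyridyl member has a barrier of 33.1 kcal/mol and the trifluoromethyl member one of 36.8 kcal/mol: the 2-pyridyl member has the lower barrier, by 3.7 kcal/mol. The change from electronic energy to the zero-point-corrected energy moves the 2-pyridyl member's barrier by -3.5 kcal/mol and the trifluoromethyl member's by -3.5 kcal/mol: taken as the trifluoromethyl member's barrier less the 2-pyridyl member's, the gap is +3.7 kcal/mol before the change and after, the same to the tenth. Among 146 counted pairs that 105 reactions of the class form, barriers move by 3.0 kcal/mol in the median, gaps by 0.1 kcal/mol, each taken without its sign; in eight of ten pairs the gap moves by 0.2 kcal/mol at most; counted over the 58 pairs whose gap is called in electronic energy: the same order in the zero-point-corrected energy in 56, the other order in none, too close to call in 2; the count takes in this pair too. For a further pair of this class, the gap in electronic energy carries over to the zero-point-corrected energy as it is, within 0.2 kcal/mol in eight cases of ten; against a gap's 0.1 kcal/mol, a barrier's own median move is 3.0 kcal/mol: twice as much or more; these numbers leave aside how near the harmonic treatment comes to the truth. With 0.0 kcal/mol, the move of this pair's gap lies within the allowance of 0.2 kcal/mol; and the order stands: the lower barrier is the 2-pyridyl member's in electronic energy and in the zero-point-corrected energy.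

How often such an estimate holds was counted on some computed cases of the class; for further cases it may hold less often.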